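`CO[CH2:7][C:9]1([Se@@:5](C)=[O:2])CCCCC1`

C9 is a ring carbon of a cyclohexane, and it carries the selenium group: Se5 bears a methyl group and the oxygen O2. Next door, C7 carries a methoxy group and, among its hydrogens, H7. Drawn out, the step is `CO[CH2:7][C:9]1([Se@@:5](C)=[O:2])CCCCC1>>CO[CH:7]=[C:9]1CCCCC1.C[Se:5][OH:2]`. The step drawn here, read from left to right, is a selenoxide syn elimination. As drawn, H7-O2 forms, H7-C7 breaks, C9-Se5 breaks, Se5-O2 drops to a single bond and C7-C9 rises to a double bond.

What should a chemist make of that before any calculation? The forecaster pictured all of this happening in one cyclic arrangement with no charged intermediate. The forecaster thought the C9-Se5 bond weak at a tertiary center. The forecaster reasoned that the methoxy group on C7 would help both the transition state and the enol ether product. The forecaster expected the barrier to be well under that of a simple thermal elimination. The forecaster reasoned that the strong new O2-H7 bond and the conjugated enol ether would make the step run downhill.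

How high is the climb? For the numbers, what follows is electronic energy at ωB97M-V/def2-TZVP on geometries from B3LYP-D3(BJ)/def2-SVP in the gas phase, with each barrier counted from the reactant at its lowest located minimum, wherever nothing else is named. The climb to the saddle point comes out as a barrier that comes to 25.9 kcal/mol in electronic energy above the reactant at its lowest located minimum at ωB97M-V/def2-TZVP//B3LYP-D3(BJ)/def2-SVP in the gas phase. The blind forecast of 17.0 kcal/mol for the barrier in electronic energy above the reactant at its lowest located minimum at ωB97M-V/def2-TZVP//B3LYP-D3(BJ)/def2-SVP in the gas phase turned out 8.9 kcal/mol too low.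

Bare electronic energy is one way to quote that saddle point, and a working chemist will meet others. Zero-point energy comes next, with a barrier that comes to 22.5 kcal/mol in electronic energy with zero-point energy above the reactant at its lowest located minimum at ωB97M-V/def2-TZVP//B3LYP-D3(BJ)/def2-SVP in the gas phase. Enthalpy follows, and the calculation has a barrier that comes to 22.3 kcal/mol in enthalpy above the reactant at its lowest located minimum at ωB97M-V/def2-TZVP//B3LYP-D3(BJ)/def2-SVP in the gas phase. For free energy the figure is a barrier that comes to 22.5 kcal/mol in free energy (harmonic, 1 atm) above the reactant at its lowest located minimum at ωB97M-V/def2-TZVP//B3LYP-D3(BJ)/def2-SVP in the gas phase. The low-mode treatment brings a barrier that comes to 22.4 kcal/mol in free energy (low modes after Grimme, 1 atm) above the reactant at its lowest located minimum at ωB97M-V/def2-TZVP//B3LYP-D3(BJ)/def2-SVP in the gas phase.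

The standard state of a dissolved species is the fixed concentration at which its free energy is counted. On that footing the harmonic treatment has a barrier that comes to 22.5 kcal/mol in free energy (harmonic, 1 M) above the reactant at its lowest located minimum at ωB97M-V/def2-TZVP//B3LYP-D3(BJ)/def2-SVP in the gas phase. The low-mode treatment then has a barrier that comes to 22.4 kcal/mol in free energy (low modes after Grimme, 1 M) above the reactant at its lowest located minimum at ωB97M-V/def2-TZVP//B3LYP-D3(BJ)/def2-SVP in the gas phase.

From where does the count start? Only one molecule stands on the left of the drawing. The count can also begin on the path itself, which gives a barrier that comes to 25.9 kcal/mol in electronic energy above the minimum at the reactant end of the path at ωB97M-V/def2-TZVP//B3LYP-D3(BJ)/def2-SVP in the gas phase.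

Then to where the step leads. The path ends with a -7.7 kcal/mol reaction energy in electronic energy between the minima at the two ends of the path at ωB97M-V/def2-TZVP//B3LYP-D3(BJ)/def2-SVP in the gas phase. A second level has a -11.2 kcal/mol reaction energy in electronic energy between the minima at the two ends of the path at B3LYP-D3(BJ)/def2-SVP in the gas phase. The last figure is a 0.4 kcal/mol reaction energy in electronic energy between the separate, relaxed molecules of the two sides at ωB97M-V/def2-TZVP//B3LYP-D3(BJ)/def2-SVP in the gas phase. The blind forecast of -8.0 kcal/mol for the reaction energy in electronic energy between the separate, relaxed molecules of the two sides at ωB97M-V/def2-TZVP//B3LYP-D3(BJ)/def2-SVP in the gas phase turned out 8.4 kcal/mol too low.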